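Which bonds have to be made and broken in `C[C@:6]1(c2ccc(Br)cc2)[CH:5]=[CH:3][CH2:2][S:9]1(=O)=O>>C/[C:6](c1ccc(Br)cc1)=[CH:5]\[CH:3]=[CH2:2].O=[S:9]=O`?

The step drawn here, read from left to right, is a cheletropic loss of sulfur dioxide from a 3-sulfolene to a diene.

Two bonds break, C6-S9 and C2-S9, and both end at S9. No two atoms that stood apart become joined: C6, C5, C3 and C2 remain a chain in that sequence. What is made lies along this chain. C6-C5 rises to a double bond, C3-C2 rises to a double bond, and C5-C3 drops to a single bond.

What does the reactant look like? In `C[C@:6]1(c2ccc(Br)cc2)[CH:5]=[CH:3][CH2:2][S:9]1(=O)=O` a five-membered ring runs through C6, C5, C3, C2 and S9. The ring holds one double bond, C5-C3, at its centre, opposite S9. S9 carries two oxygens, each by a double bond, and these stay on it throughout the drawn change.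

What sits at the reacting atoms? C6 is a quaternary stereocentre: it bears a methyl group and a para-bromophenyl group besides its ring bonds to C5 and S9. C5 and C3 carry one hydrogen each. C2 is a methylene group between C3 and S9. The two bonds to sulfur are therefore unlike as drawn: C6-S9 ends at a carbon with no hydrogen, C2-S9 at a carbon with two.

What comes out? Two molecules. One is the diene `[CH2:2]=[CH:3]/[CH:5]=[C:6](\C)c1ccc(Br)cc1`, whose new double bonds are C6-C5 and C3-C2; C2 is now a terminal methylene, and C6, no longer a stereocentre, has its methyl group drawn on the same side of the double bond as C3. The other is `O=[S:9]=O`, in which S9 and its two oxygens are bonded to no carbon.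

Counted from the reactant at its lowest located minimum; in this class one molecule passes through the saddle point; all at B3LYP-D3(BJ)/def2-SVP, geometries and harmonic frequencies too, as an ideal gas at 298.15 K and 1 atm.

From electronic to Gibbs free energy a barrier adds three changes: zero-point energy, thermal enthalpy, and entropy times minus the temperature.

In electronic energy 17.7 kcal/mol, in free energy 15.0 kcal/mol: this reaction's correction comes to -2.7 kcal/mol.

One molecule keeps its translation and nearly all its rotation: the entropy term alone comes to -1.2 kcal/mol.

In the 488 reactions counted for this class the median correction is -2.6 kcal/mol, four in five from -3.3 kcal/mol to -1.8 kcal/mol; here it lies inside that range.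

A margin of 0.8 kcal/mol around the electronic barrier less 2.6 kcal/mol took in at least four in five of these reactions: keep it for a further reaction.

Here: 15.1 kcal/mol with the median correction, 15.0 kcal/mol by the calculation: 0.1 kcal/mol apart, inside the margin. On the same geometries the more reliable ωB97M-V/def2-TZVP gives this step an electronic barrier of 32.4 kcal/mol.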